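One bond has to be made in `CC(=O)OC[C:7]#[N+:3][N-:1][CH:9]=[CH2:8]>>CC(=O)OC[C:7]1=[N:3][N:1]=[CH:9][CH2:8]1`, C7-C8, and none has to be broken outright; every other change is a change of bond order among the same five atoms. As drawn, from left to right, this step is a 1,5-electrocyclisation of an N-vinyl nitrile imine. The reactant is an open chain. Read from the ester end, an acetate oxygen carries a methylene group, and that methylene group is attached to C7. C7 bears no hydrogen and is joined by a triple bond to N3, which carries a formal positive charge. N3 is singly bonded to N1, which carries a formal negative charge and bears no hydrogen. N1 is singly bonded to C9, the inner carbon of the vinyl group; C9 bears one hydrogen and is joined by a double bond to C8, the terminal carbon, which bears two hydrogens. The five reacting atoms form the unbranched chain C7, N3, N1, C9, C8, with C7 and C8 at its two ends, and the acetoxymethyl group is the one substituent on that chain. The ester group is drawn the same on both sides. The new C7-C8 bond joins the two ends of the chain. In the same step C7-N3 drops to a double bond, C9-C8 drops to a single bond, and N1-C9 rises to a double bond. N1-N3 is drawn as a single bond on both sides. The drawn product carries no formal charge on N3 or N1. What is new in the product `CC(=O)OC[C:7]1=[N:3][N:1]=[CH:9][CH2:8]1` is a five-membered ring, in which C7 carries the acetoxymethyl group, C8 is a methylene carbon bonded to C7 and C9, and C9 keeps its one hydrogen. B3LYP-D3(BJ)/def2-SVP, gas phase, for energies, geometries and harmonic frequencies alike; in this class one molecule passes through the saddle point, and both barriers count from the reactant at its lowest located minimum. Added here is the change in zero-point energy, the energy that a molecule's vibrations keep even at absolute zero. The barrier goes from 16.6 kcal/mol in electronic energy to 15.9 kcal/mol with zero-point energy: by -0.7 kcal/mol. 99 reactions of the class are counted: their median correction is -0.7 kcal/mol, and four of five run from -0.8 kcal/mol to -0.5 kcal/mol. What to try on a further reaction of the class: take off 0.7 kcal/mol, allow a margin of 0.2 kcal/mol; at least four cases in five stayed inside that. Here: 16.6 kcal/mol less 0.7 kcal/mol leaves 15.9 kcal/mol, against 15.9 kcal/mol computed: 0.0 kcal/mol apart, inside the margin.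

How often such an estimate holds was counted on some computed cases of the class; for further cases it may hold less often.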